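`O=[S:8]1CCC1.C[C:7](=[O:4])[O:1][OH:6]`

S8-O6 and H6-O4 have to be made, O6-H6 and O6-O1 have to be broken, and all four sit in this reaction: `O=[S:8]1CCC1.C[C:7](=[O:4])[O:1][OH:6]>>O=[S:8]1(=[O:6])CCC1.C[C:7]([OH:4])=[O:1]`. The step drawn here, read from left to right, is an oxidation of a sulfoxide to a sulfone by a peracid. The barrier is computed for the neutral sulfoxide and the neutral peracid in the gas phase, so it gives no rate, and this step alone does not show how a sulfoxide compares with its sulfide.

The sulfoxide `O=[S:8]1CCC1` is a small ring of four atoms, S8 and three methylene carbons. S8 carries one oxygen outside the ring, drawn with a double bond, and this is the atom that has to take on a new oxygen. The peracid `C[C:7](=[O:4])[O:1][OH:6]` is a short chain: C7 bears a methyl group and a double bond to O4, and a single bond links it to O1. O1 is joined to O6, and O6 carries H6. O6 is the end oxygen of the chain, and it is the one that has to reach sulfur. O6-O1 is the peroxide link, and it breaks; S8-O6 forms in the same step, which gives the sulfone `O=[S:8]1(=[O:6])CCC1` with two oxygens on S8. O6-H6 breaks as well and H6-O4 forms, placing the hydrogen on the carbonyl oxygen of the peracid. At C7, C7-O4 drops to a single bond and O1-C7 rises to a double bond, which leaves the acid `C[C:7](=[O:1])[OH:4]` with its hydroxyl group on O4.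

Measured from the separated molecules, the two barriers share one level, B3LYP-D3(BJ)/def2-SVP, which also gave geometries and harmonic frequencies; each gas counts as ideal, 1 atm, 298.15 K; in this class two molecules meet at the saddle point. From electronic to Gibbs free energy a barrier adds three changes: zero-point energy, thermal enthalpy, and entropy times minus the temperature. This step has an electronic barrier of 6.3 kcal/mol; in free energy it stands at 17.9 kcal/mol: a correction of +11.6 kcal/mol. +11.4 kcal/mol is the entropy term by itself: where two molecules moved and turned freely, one unit does so at the saddle point, and the rest has become vibration. +11.0 kcal/mol is the median correction over 53 of the class's steps, and +10.4 kcal/mol to +11.7 kcal/mol holds four in five of them; the step told here lies inside that range. A margin of 0.7 kcal/mol around the electronic barrier plus 11.0 kcal/mol took in at least four in five of these steps: keep it for a further step. Here: 17.3 kcal/mol by the sum, 17.9 kcal/mol by the calculation: 0.6 kcal/mol apart, inside the margin.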